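`[CH:8]#[CH:5].COc1ccc([S:3][OH:1])cc1>>COc1ccc([S@:3]([CH:5]=[CH2:8])=[O:1])cc1`

`[CH:8]#[CH:5].COC(=O)c1ccc([S:3][OH:1])cc1>>COC(=O)c1ccc([S@:3]([CH:5]=[CH2:8])=[O:1])cc1`

As drawn, from left to right, either reaction is a syn addition of a sulfenic acid to an alkyne over five centres, giving the vinyl sulfoxide.

The single change between the two structures sits on the aromatic ring: the 4-methoxyphenyl member carries a methoxy group on the ring carbon opposite the one bonded to S3, and the 4-(methoxycarbonyl)phenyl member carries a methyl ester group at that same position, joined to the ring through its carbonyl carbon. This group stands on no reacting atom and on no atom next to one; the ring separates it from S3. Everything else is common to both reactions. One partner is acetylene, with C8 and C5 joined by a triple bond. The other is the sulfenic acid, in which S3 bears the ring and O1, and O1 bears H1. The five centres are S3, O1, H1, C8 and C5. The O1-H1 bond breaks, H1 ends up on C8 in the new C8-H1 bond, and the new C5-S3 bond forms. C8-C5 is drawn as a double bond in the product, and the sulfur-oxygen bond, single in the acid, is drawn double. Each product is a vinyl sulfoxide: S3 bears the ring, O1 and the vinyl group, whose methylene end is C8, and S3 is drawn with a defined configuration.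

Which barrier is the lower is said only for gaps over 1.0 kcal/mol; the numbers compared are electronic energies in the gas phase; both levels use one set of geometries, optimised at B3LYP-D3(BJ)/def2-SVP; either member's barrier starts from the separated molecules. The barriers at M06-2X/def2-TZVP are 13.3 kcal/mol for the 4-methoxyphenyl member and 14.6 kcal/mol for the 4-(methoxycarbonyl)phenyl member: the 4-methoxyphenyl member has the lower barrier, by 1.3 kcal/mol. At ωB97M-V/def2-TZVP the barrier is 12.8 kcal/mol for the 4-methoxyphenyl member and 13.9 kcal/mol for the 4-(methoxycarbonyl)phenyl member: the two lie 1.1 kcal/mol apart, and the 4-methoxyphenyl member has the lower barrier. The change from M06-2X/def2-TZVP to ωB97M-V/def2-TZVP moves the 4-methoxyphenyl member's barrier by -0.5 kcal/mol and the 4-(methoxycarbonyl)phenyl member's by -0.7 kcal/mol; with its sign, as the 4-(methoxycarbonyl)phenyl member's barrier less the 4-methoxyphenyl member's, the gap reads +1.3 kcal/mol and then +1.1 kcal/mol: a move of 0.2 kcal/mol. Taking the counted pairs of the class together, 279 pairs of 200 reactions, a single barrier moves by a median of 0.7 kcal/mol, the gap of a pair by a median of 0.2 kcal/mol, signs left aside; eight of ten gaps stay within 0.5 kcal/mol; 136 of the pairs have a gap that is called at M06-2X/def2-TZVP: at ωB97M-V/def2-TZVP the order is kept in 125 of these, turned round in none and too close to call in 11; this pair is among those counted. If a further pair of this class is in question, the gap at M06-2X/def2-TZVP carries over to ωB97M-V/def2-TZVP as it is, within 0.5 kcal/mol in eight cases of ten; against a gap's 0.2 kcal/mol, a barrier's own median move is 0.7 kcal/mol: twice as much or more; these numbers leave aside how near either level comes to the truth. This pair's own move of the gap, 0.2 kcal/mol, lies within the 0.5 kcal/mol that covers eight cases of ten; and the order stands: the lower barrier is the 4-methoxyphenyl member's at M06-2X/def2-TZVP and at ωB97M-V/def2-TZVP.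

How often such an estimate holds was counted on some computed cases of the class; for further cases it may hold less often.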